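`[H]/N=[CH:8]/[O:9][C:6]1(O)N[N:3]1N`

Student: In this rearrangement, which bonds change, and how far has each of them come at the saddle point?

Tutor: Look at the ring of four atoms in which everything happens: N3, C6, O9 and C8. In the reactant, `[H]/N=[CH:8]/[O:9][C:6]1(O)N[N:3]1N`, three of its four sides are bonds. N3 is bonded to C6 inside a three-membered ring made of C6 and two nitrogens; C6 carries O9 outside that ring; and O9 is bonded to C8, the carbon of the formimidate group, which also holds a double bond to an imine nitrogen. The fourth side, between N3 and C8, is open.

Now set the product beside it: `[H]/N=[CH:8]/[N:3](N)N[C:6](O)=[O:9]`. N3-C8 forms, C8-O9 breaks, and N3-C6 breaks, so the three-membered ring is gone. C6-O9 rises to a double bond, and C6 becomes the carbon of a carbamic acid group, with its hydroxyl group and the other ring nitrogen kept. N3 keeps its amino group and its bond to that other nitrogen. In short, the imine carbon is handed from oxygen to nitrogen across the four-membered ring.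

That leaves open questions. How long are the three forming and breaking bonds at the saddle point? Has the ring bond changed as much as the carbon-oxygen bond? Does the saddle point look like the reactant or like the product?

On the lengths, the calculation gives N3-C6 at 1.48 Å and C8-O9 at 1.74 Å and N3-C8 at 1.79 Å at the transition state. To judge how much each bond has changed we need a measure: the bond orders are of Wiberg's kind, in the IAO basis and the charges are IAO charges, at B3LYP-D3(BJ)/def2-SVP on the data set's geometries. By that measure, for the bond that C8 gives up, C8-O9 has made 51% of its change in bond order at the transition state, and for the bond it receives, N3-C8 has made 45% of its change in bond order. For the ring bond the calculation finds that N3-C6 has made 19% of its change in bond order. Comparing the two breaking bonds: at the transition state, N3-C6 is less advanced than C8-O9. The bond orders themselves say the same, as the bond order of N3-C6 at the transition state, 0.78, is larger than that of C8-O9, 0.52. The fourth side of the ring appears as C6-O9 with a bond order of 1.13 at the transition state.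

And the look of the saddle point as a whole? Over all three bonds, the three forming and breaking bonds have made 38% of their change in bond order on average, and this is an early transition state.

Where does the charge sit in this ring? The calculation gives 0.59 e on C6 at the transition state and -0.51 e on O9. On the other two corners it gives 0.22 e on C8 and -0.02 e on N3.

Only now do the energies come in, and a convention comes with them: the level is B3LYP-D3/TZVP in the gas phase and the energies are given in electronic energy, unless something else is named; a barrier is counted from the reactant as the data set optimised it on its own. The energies are the RGD1 data set's own, at B3LYP-D3/TZVP; the set assigned the saddle point to this reaction with a trained classifier and reports no path followed from it at a DFT level; bond orders and charges are ours, at B3LYP-D3(BJ)/def2-SVP on the data set's geometries. The data set lists this step in the opposite direction: the side told here as the reactant is the one that it lists as the product, and the barrier told here is counted from the data set's own energies of the saddle point and of that side.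

How high is the climb? The calculation gives a 46.4 kcal/mol barrier in electronic energy at B3LYP-D3/TZVP in the gas phase (above the reactant as the data set optimised it on its own). How do the two sides compare? It gives a reaction energy of -47.5 kcal/mol in electronic energy at B3LYP-D3/TZVP in the gas phase (between the molecules of the two sides, each as the data set optimised it on its own). For the way back, the calculation gives a reverse barrier of 93.9 kcal/mol in electronic energy at B3LYP-D3/TZVP in the gas phase (above the product as the data set optimised it on its own).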